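`CN(C)C(=O)[CH2:2][C:5](=O)[N:1]=[N+:3]=[N-:7]`

Take the left-hand structure and read its groups with me. A carbonyl carbon, C5, carries an azide chain through N1, and its other neighbour is a methylene carbon, C2, which bears a dimethylamide group. Here is the reaction as drawn: `CN(C)C(=O)[CH2:2][C:5](=O)[N:1]=[N+:3]=[N-:7]>>CN(C)C(=O)[CH2:2][N:1]=[C:5]=O.[N:3]#[N:7]`.

What sits on each reacting atom? C5 has a doubly bonded oxygen, C2 and N1 as its three neighbours. N1 is the azide nitrogen joined to carbon, N3 is the central nitrogen with the formal plus charge, and N7 is the terminal nitrogen with the formal minus charge. C2 has two hydrogens and the amide carbonyl carbon as its other neighbours.

What do you find on the right? You find two molecules: an isocyanate, in which N1 stands between C2 and C5, and molecular nitrogen, made of N3 and N7.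

Which bonds must change to get you from one side to the other? Go through them one at a time. C2-C5 breaks. N1-N3 breaks. C2-N1 forms. C5-N1 rises to a double bond. N3-N7 is double in the azide and triple in molecular nitrogen.

Now look at C5 again. Its oxygen stays, and on the right you see it with two neighbours, a double bond to each. And where does C2 end up? It ends up on N1, with the dimethylamide group still attached. So the methylene carbon has changed partners, from carbon to nitrogen, and the chain of three nitrogens has come apart.

How high is the barrier to all this?

Energies are electronic, at B3LYP-D3(BJ)/def2-SVP; the barrier is counted from the minimum at the reactant end of the path; each number in a solvent rests on single points at the gas-phase geometries and is set against the gas phase; 0.5 kcal/mol or less counts as about the same. The calculation finds a barrier of 35.4 kcal/mol in the gas phase. C2 stays bonded to the amide carbonyl carbon on both sides of the arrow. With the conductor-like model, acetonitrile lowers the barrier by 0.7 kcal/mol; toluene lowers it by 0.4 kcal/mol: the second counts as about the same as in the gas phase. With SMD, acetonitrile lowers the barrier by 0.4 kcal/mol; toluene lowers it by 0.3 kcal/mol: both count as about the same as in the gas phase. Which of the two continuum models is used, the conductor-like one or SMD, moves the barrier by no more than 0.5 kcal/mol for either solvent. By charge is meant the IAO charge. The labelled atoms are, as drawn, the methylene carbon C2, the carbonyl carbon C5 and the azide nitrogens N1, N3 and N7; at them C2-N1 forms, C2-C5 and N1-N3 break, C5-N1 rises to a double bond, and N3-N7 is double on the left and triple on the right. At the transition state the labelled atoms bear 0.38 e less charge, signs aside, than at the reactant end of the path. Of every 100 steps computed alike whose labelled atoms bear over 0.10 e less charge, signs aside, at the transition state, acetonitrile in the conductor-like model lowers the barrier in 31, leaves it about the same in 38 and raises it in 31: this step is one of the 31 with the lower barrier; in SMD acetonitrile leaves this step's barrier about the same. On the same geometries the more reliable ωB97M-V/def2-TZVP gives this step a gas-phase barrier of 28.2 kcal/mol.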